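The propyl member: `CCC[C@H:3]1[CH2:1][C:6](=O)[O:2]1>>CCC[CH:3]=[O:2].O=[C:6]=[CH2:1]`. The 3-furyl member: `O=[C:6]1[CH2:1][C@H:3](c2ccoc2)[O:2]1>>O=[C:6]=[CH2:1].c1cc([CH:3]=[O:2])co1`. The two reactions drawn here belong to one class: read from left to right, each is a [2+2] cycloreversion of a beta-lactone to a ketene and a carbonyl compound.

Same in both: a four-membered ring of C1, C3, O2 and C6, closed as a cyclic ester. C6 is the carbonyl carbon, bonded to the ring oxygen O2 and to C1, a methylene. C3 links C1 to O2, bears one hydrogen and one substituent, and is drawn as a stereocentre. In both reactions two ring bonds break, C1-C3 and O2-C6, and these lie opposite each other in the ring. No bond forms between atoms that were apart. The other two ring bonds stay: C1-C6 rises to a double bond, and C3-O2 rises to a double bond. One group differs, the substituent on C3: in the propyl member a straight chain of three carbons, in the 3-furyl member a five-membered furan ring, joined through a ring carbon that is not next to its oxygen. That group sits directly on C3, a reacting atom, and stays there through the reaction. Each reaction gives two molecules: ketene, built from C1, C6 and the carbonyl oxygen, and an aldehyde built from C3 and O2 that carries the group, butanal for the propyl member and the furyl aldehyde for the 3-furyl member.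

Both members' barriers are counted from the reactant at its lowest located minimum; the barriers are told at B3LYP-D3(BJ)/def2-SVP, in the gas phase, all of them; each structure is optimised at B3LYP-D3(BJ)/def2-SVP, and the harmonic frequencies are computed on it at the same level; at 1.0 kcal/mol or less a gap counts as too close to call; a zero-point-corrected energy holds the electronic energy and the zero-point energy of the harmonic vibrations. The barriers in electronic energy are 54.1 kcal/mol for the propyl member and 45.8 kcal/mol for the 3-furyl member: the 3-furyl member has the lower one, by 8.3 kcal/mol. In the zero-point-corrected energy the barrier is 50.8 kcal/mol for the propyl member and 43.1 kcal/mol for the 3-furyl member; the 3-furyl member's is the lower by 7.7 kcal/mol. With the change of the kind of energy the propyl member's barrier moves by -3.3 kcal/mol and the 3-furyl member's by -2.7 kcal/mol: the gap (the 3-furyl member's barrier less the propyl member's) goes from -8.3 kcal/mol to -7.7 kcal/mol and so moves by 0.6 kcal/mol. With 170 pairs of 138 reactions of this class counted, the median size of a barrier's move is 3.0 kcal/mol, that of a gap's move 0.2 kcal/mol; 0.5 kcal/mol or less holds for eight of ten gaps; where the gap is called in electronic energy, in 129 pairs, the order holds in the zero-point-corrected energy in 124, turns in none and is too close to call in 5; this pair is one of those counted. If a further pair of this class is in question, the gap in electronic energy stands for the gap in the zero-point-corrected energy, give or take 0.5 kcal/mol in eight cases of ten; against a gap's 0.2 kcal/mol, a barrier's own median move is 3.0 kcal/mol: twice as much or more; what is counted is how the change of the kind of energy carries through a pair, not the error of the harmonic treatment. The gap of this pair moves by 0.6 kcal/mol, which lies beyond the 0.5 kcal/mol of eight in ten; the pair's order holds: the 3-furyl member has the lower barrier in electronic energy and in the zero-point-corrected energy.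

How often such an estimate holds was counted on some computed cases of the class; for further cases it may hold less often.

With the geometries unchanged, a better level, ωB97M-V/def2-TZVP, gives electronic barriers of 57.8 kcal/mol for the propyl member and 52.9 kcal/mol for the 3-furyl member.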